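The bonds at stake in `CC[n:3]1[n:7][c:1](-c2cccnc2)[o:5][c:6]1=O>>CC[N-:3][N+:7]#[C:1]c1cccnc1.O=[C:6]=[O:5]` are C1-O5 and N3-C6: both break, and no new bond forms. One molecule goes in and two come out. The reactant holds two rings, a five-membered ring carrying the reacting atoms and a six-membered pyridine ring. The five-membered ring runs N3, N7, C1, O5, C6 and closes through C6 back to N3, with a double bond between C1 and N7. C6 is a carbonyl carbon, bonded to O5 and N3 in the ring and to an oxygen outside it. N3 bears an ethyl group, joined through its methylene carbon, and N7 bears no substituent. C1 bears the pyridine ring, attached through a carbon two bonds away from the pyridine nitrogen. Cutting the two ring bonds divides the five-membered ring into two fragments. C6 departs with O5 and the carbonyl oxygen as carbon dioxide, and C6-O5 rises to a double bond. In the other fragment, C1-N7 rises to a triple bond, N7 now bears a formal positive charge and N3 a formal negative charge. We have computed 47 reactions of this reaction's class ourselves and counted them into a card (a summary in numbers, counted over reactions of one class); as drawn, each of them is a loss of carbon dioxide from a 1,3,4-oxadiazol-2(3H)-one to a nitrile imine; these reactions all start from a 3-methyl-1,3,4-oxadiazol-2-one with an aryl or hetaryl group at position 5, a 3-ethyl-1,3,4-oxadiazol-2-one with an aryl or hetaryl group at position 5, or a 5-methyl-1,3,4-oxadiazol-2-one with an aryl or hetaryl group on nitrogen 3. Electronic energies throughout, at ωB97M-V/def2-TZVP//B3LYP-D3(BJ)/def2-SVP in the gas phase; barriers are measured from the minimum at the reactant end of the path. Eight of ten barriers of the card lie between 58.5 kcal/mol and 62.3 kcal/mol; the median is 60.2 kcal/mol. With each member left out in turn, the median of the others misses its barrier by 1.3 kcal/mol on the mean and comes within two kcal/mol for 79% of them. For this reaction the estimate, the median of the other members, is 60.1 kcal/mol. This reaction's own calculation finds a barrier of 60.9 kcal/mol. The range of eight in ten of the card's barriers has this one inside it. Estimate and calculation lie 0.8 kcal/mol apart, the estimate too low; on the mean the card errs by 1.3 kcal/mol, so this miss is the smaller. At the saddle point, C1-O5 measures 2.28 Å to 2.48 Å in eight of ten of the card's reactions, 2.46 Å by the card's estimate and 2.48 Å in the calculation; N3-C6 measures 1.66 Å to 1.77 Å in eight of ten of the card's reactions, 1.68 Å by the card's estimate and 1.67 Å in the calculation.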